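Notes to self on this cycloaddition, starting from the drawings. The first partner is `Cl[C:1](=[CH2:2])[CH:6]=[O:9]`. C1 carries the chlorine and is joined to the methylene end C2 and to the aldehyde carbon C6, which is double-bonded to O9. The four atoms C2, C1, C6 and O9 make up a chain of two double bonds linked through C1-C6. The second partner is `C1CO[CH:3]=[CH:5]C1`, a six-membered ring with one oxygen. C3 is the alkene carbon bonded to that ring oxygen, and C5 is the alkene carbon next to a ring methylene. The product is `Cl[C:1]1=[CH:6][O:9][C@@H:5]2CCCO[C@@H:3]2[CH2:2]1`, two six-membered rings sharing the C3-C5 edge.

Bond bookkeeping from the drawings: C2-C3 forms and O9-C5 forms. C2-C1 drops to a single bond, C6-O9 drops to a single bond, C3-C5 drops to a single bond, and C1-C6 rises to a double bond. The reacting atoms form a ring of six atoms at the transition state, and the shape is endo.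

What one would expect from the structures alone, as a forecaster argued it. The forecaster reasoned that the chlorine and the carbonyl group make the four-atom chain poor in electrons, and that the ring oxygen makes the alkene of the other partner rich in them. The forecaster inferred that such a mismatch should give uneven bond formation. The forecaster argued that the carbon-carbon bond should run ahead, because it thought the carbonyl oxygen a poor partner until charge has shifted. It still expected both bonds to close in one event, so that the path would run in one stage with no intermediate. The forecaster thought that the pairing should keep the barrier down, and that the transition state should lie early since it expected ring formation to release energy.

Now the calculation. Conventions, once: the level is B3LYP-D3(BJ)/def2-SVP in the gas phase and the energies are given in electronic energy, unless something else is named; a barrier is counted from the complex of the two partners. Also, by bond order is meant the Wiberg bond order in the IAO basis.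

Walking in from the reactant end, the thing to look at is the two gaps between the partners, carbon to carbon and oxygen to carbon: at 26% of the stretch of the path in which the bonds change the electronic energy at B3LYP-D3(BJ)/def2-SVP in the gas phase is 22.4 kcal/mol above the complex of the two partners, with C2-C3 at 2.16 Å (bond order 0.25), O9-C5 at 2.38 Å (0.12).

Next question: where on this stretch does the top sit? The transition state comes at 43% of the stretch of the path in which the bonds change. Position of the saddle point: the blind forecast that the transition state would be early does not hold: judged by how far the bond changes have come, the transition state is central.

How high is the top? The path's own level gives a barrier of 27.1 kcal/mol in electronic energy above the complex of the two partners at B3LYP-D3(BJ)/def2-SVP in the gas phase. A single point on the same geometry yields a barrier of 32.1 kcal/mol in electronic energy above the complex of the two partners at ωB97M-V/def2-TZVP//B3LYP-D3(BJ)/def2-SVP in the gas phase. On the height, the blind forecast of 16.0 kcal/mol for the barrier in electronic energy above the complex of the two partners at B3LYP-D3(BJ)/def2-SVP in the gas phase lies 11.1 kcal/mol under the calculated value.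

Do the two new bonds close side by side? The blind forecast that C2-C3 would change before O9-C5 along the path holds: along the path O9-C5 lags behind C2-C3.

Then the product end, where the check is again on the same two contacts and on the energy: at 97% of the stretch of the path in which the bonds change the electronic energy at B3LYP-D3(BJ)/def2-SVP in the gas phase is 0.7 kcal/mol below the complex of the two partners, with C2-C3 at 1.55 Å (bond order 0.96), O9-C5 at 1.63 Å (0.83).

Last item, the number of stages between the two ends. The blind forecast that the path would run in one stage holds: the path has a single stage.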